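In `N#Cc1ccc(/[CH:2]=[CH:5]/[O:8][CH2:9][C:1]#[CH:3])cc1>>N#Cc1ccc([C@H:2]([CH:3]=[C:1]=[CH2:9])[CH:5]=[O:8])cc1`, one bond has to be made, C2-C3, and one has to be broken, O8-C9. As drawn, from left to right, this step is a propargyl Claisen-type [3,3]-sigmatropic rearrangement to an allene. The reactant is an enol ether with an alkyne in the group on its oxygen. Its alkene carbons are C2 and C5: C2 bears one hydrogen and a benzene ring, and C5 bears one hydrogen and O8. The benzene ring carries a cyano group para to C2, and neither the ring nor the cyano group has a bond on the list of changes. O8 is also bonded to C9, a methylene carbon, and C9 is bonded to C1, the internal carbon of a terminal alkyne whose other carbon, C3, bears one hydrogen. Read along the bonds, the labelled atoms make an unbranched chain of six: C2, C5, O8, C9, C1, C3. The alkene stands at one end of this chain and the alkyne at the other, the bond to be made joins the two ends, and the bond to be broken lies in the middle. At the saddle point these six reacting atoms form a ring. Four further bonds change their order as drawn. C5-O8 rises to a double bond and C2-C5 drops to a single bond. C9-C1 rises to a double bond and C1-C3 drops to a double bond. The product `[CH2:9]=[C:1]=[CH:3][C@H:2]([CH:5]=[O:8])c1ccc(C#N)cc1` holds two new functions, an aldehyde at C5 and an allene running from C3 through C1 to the methylene end C9. C2 now bears four different groups, a hydrogen, the benzene ring, C5 and C3, and it is drawn as a stereocentre of one configuration. In this class one molecule passes through the saddle point; level, geometries and harmonic frequencies: B3LYP-D3(BJ)/def2-SVP; an ideal gas, 298.15 K, 1 atm; barriers count from the reactant at its lowest located minimum. A Gibbs free energy of activation adds to the electronic barrier the changes in zero-point energy, thermal enthalpy and, times minus the temperature, entropy. In electronic energy 27.4 kcal/mol, in free energy 26.4 kcal/mol: this reaction's correction comes to -1.0 kcal/mol. Over 177 counted reactions of the class: a median of -0.6 kcal/mol, -1.4 kcal/mol to +0.5 kcal/mol for four in five; here it lies inside that range. What to try on a further reaction of the class: take off 0.6 kcal/mol, allow a margin of 1.1 kcal/mol; at least four cases in five stayed inside that. What the median correction gives here, 26.8 kcal/mol, misses the computed 26.4 kcal/mol by 0.4 kcal/mol: inside the margin.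

How often such an estimate holds was counted on some computed cases of the class; for further cases it may hold less often.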